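`CC(C)/[CH:8]=[S+:1]/[O-:6].CC[C:9](C)=[CH2:5]`

Both reactions start from the same partner, `CC(C)/[CH:8]=[S+:1]/[O-:6]`, with an isopropyl group on C8, a double bond from C8 to a formally positive S1, and a formally negative O6 on S1. Both alkenes end in the same methylene carbon, C5, and both carry a methyl group on C9. The ethyl member, as drawn, is `CC(C)/[CH:8]=[S+:1]/[O-:6].CC[C:9](C)=[CH2:5]>>CC[C@@:9]1(C)[C@H:8](C(C)C)[S:1][O:6][CH2:5]1`. Two bonds form, C8-C9 and O6-C5, and the product holds a ring of five atoms: C8, S1, O6, C5 and C9. C8-S1 and C9-C5 each drop to a single bond.

What is changed? The ethyl group of `[CH2:5]=[C:9](C)CC` is replaced by the 3-furyl group of `[CH2:5]=[C:9](C)c1ccoc1`. That group stands directly on C9, an atom that takes on one of the new bonds, and C5 is next to C9. A sceptic wants three things settled here. Does the barrier respond to this swap at all? If it does, what differs at C8-C9, the bond on the substituted carbon? And what differs at O6-C5, the bond made at the neighbouring carbon?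

An energy means nothing until its terms are fixed: barriers are counted from the separated molecules; unless something else is named they are given in electronic energy, in the gas phase, at ωB97M-V/def2-TZVP//B3LYP-D3(BJ)/def2-SVP. Each member's transition state is the endo one; the exo paths are not compared here. Endo and exo go by the alkene's methyl group here, and not by the group that is varied. Now the swap itself: from the ethyl member to the 3-furyl member the barrier in electronic energy above the separated molecules at ωB97M-V/def2-TZVP//B3LYP-D3(BJ)/def2-SVP in the gas phase goes down by 2.3 kcal/mol, from 24.0 kcal/mol to 21.7 kcal/mol.

A barrier alone tells nothing about the structures at its top. The next thing to examine is C8-C9, on the carbon that carries the change. How long is it in each member? C8-C9 at the transition state of the 3-furyl member, 2.33 Å, is longer than that bond at the transition state of the ethyl member, 2.26 Å. A length is only a distance between two atoms, and a second measure is needed: the bond orders are of Wiberg's kind, in the IAO basis, at B3LYP-D3(BJ)/def2-SVP. With that in hand, how far has this bond come? The share of its change in bond order that C8-C9 has made at the transition state of the ethyl member, 38%, and that at the transition state of the 3-furyl member, 35%, are about the same.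

The same two questions go to O6-C5, at the other end of the alkene. O6-C5 at the transition state of the ethyl member, 2.09 Å, is longer than that bond at the transition state of the 3-furyl member, 1.99 Å. The share of its change in bond order that O6-C5 has made at the transition state of the 3-furyl member, 44%, is larger than that at the transition state of the ethyl member, 37%.

Which of the two new bonds has come further in the ethyl member? At the transition state of the ethyl member, C8-C9 and O6-C5 are about equally far along. Where on the path do these structures stand? The transition state is early in both members.

Where does the step end? In the calculation, the reaction energy in electronic energy between the separate, relaxed molecules of the two sides at ωB97M-V/def2-TZVP//B3LYP-D3(BJ)/def2-SVP in the gas phase for the ethyl member, -31.5 kcal/mol, and that for the 3-furyl member, -31.6 kcal/mol, are about the same.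

What do the two barriers look like with the method used for the geometries? The barrier in electronic energy above the separated molecules at B3LYP-D3(BJ)/def2-SVP in the gas phase for the 3-furyl member, 9.8 kcal/mol, is lower than that for the ethyl member, 12.4 kcal/mol.

Does the barrier go along with the O6-C5 distance at the transition state?

In this pair the lower barrier in electronic energy above the separated molecules at ωB97M-V/def2-TZVP//B3LYP-D3(BJ)/def2-SVP in the gas phase goes with the shorter O6-C5 distance at the transition state.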